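`C1C[N+:9]([O-:2])=[CH:6]C1.Fc1ccc([C:7](c2ccccc2)=[S:1])cc1`

What changes, atom by atom, when this cyclic nitrone joins this thiocarbonyl compound?

The ring in which the bonds change has five atoms, O2, N9, C6, S1 and C7, and it stands on the right of this reaction: `C1C[N+:9]([O-:2])=[CH:6]C1.Fc1ccc([C:7](c2ccccc2)=[S:1])cc1>>Fc1ccc([C@@:7]2(c3ccccc3)[O:2][N:9]3CCC[C@H:6]3[S:1]2)cc1`. The step drawn here, read from left to right, is a 1,3-dipolar cycloaddition of a nitrone to a thiocarbonyl group. The other way round in which these two partners could join is not computed here, so this calculation says nothing on which way round is preferred.

Take the left side one molecule at a time. The nitrone is itself a ring of five atoms: N9 and C6, closed by a chain of three methylene groups. N9 bears a formal plus charge and a double bond to C6, and O2 hangs on N9 with a formal minus charge. C6 carries one hydrogen. The other molecule has no ring at its reacting end: C7 is double-bonded to S1, and two aryl groups stand on C7, a phenyl group and a phenyl group with fluorine para to C7.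

The right side is one molecule. Two bonds form: C6-S1 joins the nitrone carbon to the sulfur, and O2-C7 joins the nitrone oxygen to the thiocarbonyl carbon. C6-N9 drops to a single bond, and S1-C7 drops to a single bond, with each pair of atoms still joined. The formal charges on N9 and O2 are absent from the product as drawn. The new ring of five shares the C6-N9 bond with the nitrone's ring, and the product is a fused bicycle. C6, with its hydrogen, and C7, with its two different aryl groups, are both stereocentres, and the drawing gives one configuration at each.

Both reaction energies are taken between the separate, relaxed molecules of the two sides, the reactant side's energy being taken off the product side's; in this class two molecules become one; the level is B3LYP-D3(BJ)/def2-SVP in the gas phase, for geometries and harmonic frequencies too; free energies are for ideal gases at 298.15 K, each species at 1 atm. In electronic energy the reaction energy is -19.6 kcal/mol, in free energy -3.6 kcal/mol: this step's correction comes to +16.0 kcal/mol. +14.3 kcal/mol is the entropy term by itself: two freely moving molecules have become one, which trades translation and rotation for vibration; zero-point energy and thermal enthalpy make up the other +1.7 kcal/mol of the correction. Taking every class together, over 22,021 computed steps in which two molecules become one, none larger than 28 non-hydrogen atoms, +18.1 kcal/mol is the median correction, and from +16.1 kcal/mol to +19.7 kcal/mol lie four in five; for a similar step of a class not counted here: add 18.1 kcal/mol to its electronic reaction energy; margin 2.0 kcal/mol. That count is mostly of cycloadditions, though, and a whole class of any kind can lie outside its margin, often at about 15 kcal/mol. The 40 steps counted for this class have their median correction at +16.9 kcal/mol, and four in five of the corrections lie between +15.8 kcal/mol and +17.7 kcal/mol; this step lies inside that range. On a further step of the class the estimate of the reaction energy in free energy is its electronic reaction energy plus 16.9 kcal/mol, give or take 1.1 kcal/mol, as far as that range reaches from the median; the two margins come from how far the corrections scatter; the error of the level itself is in neither. This step by the coarser rule: -1.5 kcal/mol, against -3.6 kcal/mol from the calculation, a gap of 2.1 kcal/mol, outside that rule's margin of 2.0 kcal/mol. The class's rule yields -19.6 kcal/mol plus 16.9 kcal/mol, that is -2.7 kcal/mol, and leaves 0.9 kcal/mol to the computed -3.6 kcal/mol: inside the class's margin of 1.1 kcal/mol; on this step the class's rule is the closer of the two.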